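Which bonds change in this step, and how far does its barrier shift?

Let us begin with the groups on and next to the reacting atoms in `CC(=O)[C@:7](C)([CH3:9])[N+:8](C)(C)[O-:2]>>CC(=O)[C:7](C)=[CH2:9].C[N:8](C)[OH:2]`. As drawn, from left to right, this step is a Cope elimination.

The reactant has a positively charged nitrogen, N8, which carries two methyl groups and the negatively charged oxygen O2. N8 is bonded to C7. Besides N8, C7 carries an acetyl group, a methyl group and the carbon C9. C9 is a methyl carbon of the reactant, and H9 is one of its three hydrogens, so the hydrogen that moves starts on a carbon next to C7 and ends on the oxygen attached to N8.

Now read the changes between the named atoms. H9 passes from C9 to O2: H9-C9 breaks and H9-O2 forms. C7-N8 breaks as well. C9-C7 rises to a double bond next to the carbonyl carbon of the acetyl group. In the second product, O2 carries the former H9 on a neutral N8, and neither product has a formal charge.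

Barriers are told in electronic energy, at B3LYP-D3(BJ)/def2-SVP; each barrier stands above the reactant at its lowest located minimum; no structure was relaxed in a solvent model: each such model acts on the gas-phase geometries as they are. From a conductor-like polarizable continuum model of acetonitrile to the SMD (solvation model based on density) continuum model of acetonitrile this step's barrier goes from 14.9 kcal/mol to 14.2 kcal/mol: the change of model shifts the barrier by -0.7 kcal/mol. Taking the 64 counted steps of the class together, the median of the shifts is -1.2 kcal/mol, and -1.6 kcal/mol to -0.8 kcal/mol is the span of eight in ten; this step is one of the counted; it lies above that span. If a further step of this class is in question, the barrier in the conductor-like model of acetonitrile less 1.2 kcal/mol serves as the estimate of the one in the SMD model of acetonitrile, in most cases within 0.4 kcal/mol, the farthest that the span runs from its median; no error of a continuum model is in that margin, only the spread of the shift. For the step at hand, 14.9 kcal/mol less 1.2 kcal/mol gives 13.7 kcal/mol, and the calculation in the SMD model of acetonitrile has 14.2 kcal/mol, a distance of 0.5 kcal/mol, outside the margin; with nothing taken off the gap would be 0.7 kcal/mol.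

How often such an estimate holds was counted on some computed cases of the class; for further cases it may hold less often.

On the same geometries the more reliable ωB97M-V/def2-TZVP puts this step's gas-phase barrier 12.0 kcal/mol higher than B3LYP-D3(BJ)/def2-SVP does.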